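`C/[N:4]=[N+:9](\C)[N-:8]C.C[CH:5]=[CH2:2]>>C[N:4]1[N:9](C)[N:8](C)[C@@H:5](C)[CH2:2]1`

`C/[N:4]=[N+:9](\C)[N-:8]C.N#CC[CH:5]=[CH2:2]>>C[N:4]1[N:9](C)[N:8](C)[C@@H:5](CC#N)[CH2:2]1`

The two reactions drawn here belong to one class: read from left to right, each is a 1,3-dipolar cycloaddition of an azimine to an alkene.

Both reactions share one dipole, a chain of three nitrogens, N4, N9 and N8, each bearing one methyl group. N4 is double-bonded to N9, N9 is single-bonded to N8, the middle atom N9 has a formal positive charge and N8 has a formal negative charge. Each alkene has a terminal methylene carbon, C2, double-bonded to C5, which carries one hydrogen and one substituent. In both members N4-C2 forms and N8-C5 forms, joining the ends of the dipole to the two alkene carbons. N4-N9 drops to a single bond, C2-C5 drops to a single bond, and no bond breaks. Each product is neutral, a saturated five-membered ring of N4, N9, N8, C5 and C2, in which all three nitrogens keep their methyl groups and C2 is a ring methylene. The one group that differs is the substituent on C5. In the methyl member it is a methyl group; in the cyanomethyl member it is a cyanomethyl group, a methylene carbon bearing a cyano group. Either group sits directly on C5, an atom that takes up one of the two new bonds, and it remains there in the product, where C5 is a stereocentre.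

One set of geometries, from B3LYP-D3(BJ)/def2-SVP, serves both levels; the numbers compared are electronic energies in the gas phase; a barrier means, for both members, the height above the separated molecules; gaps of 1.0 kcal/mol or less are left uncalled.

At B3LYP-D3(BJ)/def2-SVP, the methyl member has a barrier of 15.9 kcal/mol and the cyanomethyl member one of 12.1 kcal/mol; the gap is 3.8 kcal/mol, and the lower barrier is the cyanomethyl member's.

For the methyl member the barrier at B3LYP-D3(BJ)/def2-TZVP is 20.3 kcal/mol, for the cyanomethyl member it is 17.0 kcal/mol; the gap is 3.3 kcal/mol, and the lower barrier is the cyanomethyl member's.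

The change from B3LYP-D3(BJ)/def2-SVP to B3LYP-D3(BJ)/def2-TZVP moves the methyl member's barrier by +4.4 kcal/mol and the cyanomethyl member's by +4.9 kcal/mol; the cyanomethyl member's barrier less the methyl member's makes a gap of -3.8 kcal/mol before the change and of -3.3 kcal/mol after, a move of 0.5 kcal/mol.

Over 189 counted pairs, made of 162 reactions of this class, 6.3 kcal/mol is the median size of a barrier's move and 0.7 kcal/mol that of a gap's; eight of ten gaps move by 1.3 kcal/mol or less; among the 117 pairs with a called gap at B3LYP-D3(BJ)/def2-SVP the order is the same at B3LYP-D3(BJ)/def2-TZVP for 86, the other way round for none and too close to call for 31; this pair is one of those counted.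

Should a further pair of this class come up, what the gap is at B3LYP-D3(BJ)/def2-SVP serves as the estimate at B3LYP-D3(BJ)/def2-TZVP, and eight of ten stay within 1.3 kcal/mol of that; a barrier by itself moves by 6.3 kcal/mol in the median, at least twice as far as a gap (0.7 kcal/mol); these numbers leave aside how near either level comes to the truth.

With 0.5 kcal/mol, the move of this pair's gap lies within the allowance of 1.3 kcal/mol; the pair's order holds: the cyanomethyl member has the lower barrier at B3LYP-D3(BJ)/def2-SVP and at B3LYP-D3(BJ)/def2-TZVP.

How often such an estimate holds was counted on some computed cases of the class; for further cases it may hold less often.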